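The bonds to make and break can be read off this drawing: `[H]/N=C(\C[C:4](=O)[CH2:8]C)[C:6](C)=[O:5]>>[H]/N=C1\C[C:4](=O)[O:5][C:6]1(C)[CH2:8]C`. Sorted by what happens to the bonds, this step stands with steps that start from one molecule, from two public data sets, recomputed at one level, in which likewise a carbon-carbon bond forms, a carbon-oxygen bond forms, a carbon-carbon bond breaks and a carbon-oxygen double bond becomes a single bond. For the class it counts which bonds change and which of them share an atom, nothing else in the molecule; no member has more than 10 non-hydrogen atoms. Two bonds have to be made, C8-C6 and C4-O5, one has to be broken, C8-C4, and C6-O5 drops to a single bond. The reactant is an open chain of seven carbons with two ketone groups and an imine that has a hydrogen on its nitrogen. C4 is one ketone carbon: it bears its own oxygen, a methylene group of the chain, and C8. C8 is itself a methylene carbon with a methyl group on it, and the two carbons make up an ethyl group. C6 is the other ketone carbon: it bears O5, a methyl group and the imine carbon. C4 and C6 lie three bonds apart, with the chain methylene and the imine carbon between them. O5 is the oxygen of the acetyl end, and C8 belongs to the ethyl ketone end of the same molecule. At the saddle point the reacting atoms C4, C8, C6 and O5 form a ring of four atoms. New in the product is a ring of five atoms, closed by O5 between C4 and C6, with the imine carbon and the methylene completing it: a cyclic ester. C4 now bears its carbonyl oxygen, O5 and the ring methylene, and C6 bears O5, the methyl group, the ethyl group through C8, and the imine carbon. The two barriers told here count from the minimum at the reactant end of the path; in this class one molecule passes through the saddle point; all at B3LYP-D3(BJ)/def2-SVP in the gas phase, the geometries and harmonic frequencies too. At absolute zero the vibrations still hold energy, the zero-point energy; its change up to the saddle point corrects the electronic barrier. In electronic energy the barrier is 72.1 kcal/mol, with zero-point energy 70.1 kcal/mol: this step's correction comes to -2.0 kcal/mol. Counted over 118 of the class's steps, the correction has a median of -2.3 kcal/mol; the middle four fifths reach from -3.8 kcal/mol to -1.5 kcal/mol; the step told here lies inside that range. With 2.3 kcal/mol taken off, the electronic barrier met the barrier with zero-point energy within 1.5 kcal/mol in at least four of five counted steps; the same serves for a further step of the class. On this step the rule predicts 69.8 kcal/mol, the calculation finds 70.1 kcal/mol, 0.3 kcal/mol away, inside the margin.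

How often such an estimate holds was counted on some computed cases of the class; for further cases it may hold less often.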